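`COc1cccc([C:6](=[O:7])[SiH3:4])c1`

Si4-O7 has to be made and Si4-C6 has to be broken: those are the two bonds to look for in `COc1cccc([C:6](=[O:7])[SiH3:4])c1>>COc1cccc([C:6][O:7][SiH3:4])c1`. The step drawn here, read from left to right, is a 1,2-shift of silicon from carbon to oxygen in an acylsilane.

What are you looking at on the left? One neutral molecule, built on a benzene ring with two substituents: a methoxy group and the acyl carbon C6. One ring carbon stands between the two ring positions that carry them. What does C6 bear? It has three neighbours: the ring carbon, O7 through a double bond, and Si4 through a single bond. And Si4? It bears C6 and three hydrogens, four single bonds in all. O7 has C6 as its one neighbour, which puts C6 between silicon and oxygen in the reactant.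

Now, which bonds change on the way across the arrow? Si4-C6 breaks, Si4-O7 forms, and C6-O7 drops to a single bond. Does anything join or leave? Nothing does: you count the same atoms on both sides, and one molecule becomes one molecule. What stays as it was? The benzene ring, the methoxy group, the bond from C6 to the ring carbon, and the three hydrogens on Si4 are all drawn the same on both sides.

And what is new in the product? The silicon now stands on oxygen: O7 bears C6 and Si4 through single bonds, and C6 bears two bonds, one to the ring carbon and one to O7.

B3LYP-D3(BJ)/def2-SVP, gas phase, for energies, geometries and harmonic frequencies alike; in this class one molecule passes through the saddle point, and both barriers count from the reactant at its lowest located minimum. Vibrations keep half a quantum each even at absolute zero: the zero-point energy; its change on the way to the saddle point goes into the barrier. A correction of -0.4 kcal/mol leads from 36.3 kcal/mol in electronic energy to 35.9 kcal/mol with zero-point energy. 81 reactions of the class are counted: their median correction is -0.7 kcal/mol, and four of five run from -1.1 kcal/mol to -0.4 kcal/mol. Taking 0.7 kcal/mol off the electronic barrier of each of these reactions gave the one with zero-point energy to within 0.4 kcal/mol in at least four cases in five: the margin to keep. What the median correction gives here, 35.6 kcal/mol, misses the computed 35.9 kcal/mol by 0.3 kcal/mol: inside the margin.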